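In the reaction `C/[CH:4]=[CH:3]\N.[H]/N=[CH:8]\[NH2:7]>>[H]/N=[CH:8]\[C@H:3](N)[C@H:4](C)[NH2:7]`, the bonds to be made are C3-C8 and C4-N7, and the bond to be broken is N7-C8. The class of this step gathers steps that start from two molecules, drawn from a public data set and recomputed alike, in each of which, as here, a carbon-carbon bond forms, a carbon-nitrogen bond forms, a carbon-nitrogen bond breaks and a carbon-carbon double bond becomes a single bond. The class takes in which changing bonds share an atom and leaves out all else in a structure; in size the members go up to 10 non-hydrogen atoms. One molecule is an enamine with a chain of three carbons: C3 and C4 are joined by the double bond, C3 bears an amino group and one hydrogen, and C4 bears a methyl group and one hydrogen, with the methyl and amino groups drawn on the same side of the double bond. The other molecule is formamidine: C8 bears one hydrogen, an imino group joined by a double bond, and the amino nitrogen N7, which carries two hydrogens. Neither reactant carries a formal charge. In the step, C3-C4 drops to a single bond. At the saddle point the reacting atoms C3, C4, N7 and C8 form a ring of four atoms. The product is an open-chain diamine with an imine end: C3 now bears C8 with its imino group beside its amino group, and C4 bears N7 as an amino group beside its methyl group. Both C3 and C4 are drawn as stereocentres. Gas phase, electronic energies, barriers from the separated molecules; the geometries come from B3LYP-D3(BJ)/def2-SVP. This step's barrier is 61.6 kcal/mol at B3LYP-D3(BJ)/def2-SVP and 64.2 kcal/mol at ωB97M-V/def2-TZVP: it moves by +2.6 kcal/mol. For that change the class's median is +3.7 kcal/mol over 217 steps computed alike; eight of ten lie between +2.1 kcal/mol and +5.5 kcal/mol; this step lies inside that span. For a next step of this class computed alike, add the class's median to its barrier at B3LYP-D3(BJ)/def2-SVP and allow 1.8 kcal/mol either way for the barrier at ωB97M-V/def2-TZVP: it held in eight of ten or more of these steps. This step's own barriers, 61.6 kcal/mol at B3LYP-D3(BJ)/def2-SVP and 64.2 kcal/mol at ωB97M-V/def2-TZVP, differ by 2.6 kcal/mol; once the median is added the distance is 1.1 kcal/mol (the sum: 65.3 kcal/mol): within the allowance. This step is one of the 217 steps counted.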